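Bonds to make and break in `COC(=O)[C@@:5]12C[C@@H](CC#N)[C@@H:6]([CH:4]=[CH:8]1)[O:7][C:1]2=O>>COC(=O)[C:5]1=[CH:8][CH:4]=[CH:6][C@H](CC#N)C1.O=[C:1]=[O:7]`: C5-C1 and C6-O7 break, and none is drawn as forming. The step drawn here, read from left to right, is a retro-Diels-Alder loss of carbon dioxide from the bicyclic adduct of a 2-pyrone and an alkene.

The reactant is a single molecule, a bicycle with eight ring atoms and two bridgeheads, C5 and C6. Three bridges of two atoms each run between these bridgeheads. One is the alkene: C8 sits on C5, C4 sits on C6, and each of these two carbons carries one hydrogen. One is the lactone: C1 sits on C5, carries the carbonyl oxygen, and is tied through O7 to C6. The third is saturated: a methylene on C5, then a ring carbon on C6 that bears one hydrogen and a cyanomethyl group. C5 has no hydrogen, and its fourth substituent is the methyl ester group. C6 has one hydrogen.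

Breaking C5-C1 takes the lactone carbon off C5, and breaking C6-O7 takes the ring oxygen off C6. Both bonds belong to the lactone bridge, which leaves as one unit. C1, O7 and the carbonyl oxygen make up the carbon dioxide, where O7-C1 rises to a double bond. In the carbon skeleton, C5-C8 rises to a double bond, C4-C6 rises to a double bond, and C8-C4 drops to a single bond. The ring left behind has six members, all carbon: C5, C8, C4, C6 and the two carbons of the saturated bridge. C5 is now an alkene carbon bearing the ester group, and C6 an alkene carbon bearing one hydrogen.

The two barriers are taken from the reactant at its lowest located minimum; one level serves throughout, B3LYP-D3(BJ)/def2-SVP, for geometries and harmonic frequencies too; free energies are for an ideal gas at 1 atm, 298.15 K; in this class one molecule passes through the saddle point. To reach a free energy of activation the electronic barrier is corrected for zero-point energy, for thermal enthalpy and, through minus the temperature times its change, for entropy. This step's barrier goes from 29.6 kcal/mol in electronic energy to 26.8 kcal/mol in free energy: by -2.8 kcal/mol. By itself the entropy term is -0.8 kcal/mol: on one molecule's way to the saddle point, translation and nearly all rotation stay as they were. Over 244 counted steps of the class: a median correction of -3.0 kcal/mol, -3.5 kcal/mol to -2.6 kcal/mol for four in five; this step's correction lies inside that range. With 3.0 kcal/mol taken off, the electronic barrier met the barrier in free energy within 0.5 kcal/mol in at least four of five counted steps; the same serves for a further step of the class. Tried on this step: 29.6 kcal/mol with 3.0 kcal/mol taken off comes to 26.6 kcal/mol; the calculation gives 26.8 kcal/mol: 0.2 kcal/mol off, inside the margin.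

How often such an estimate holds was counted on some computed cases of the class; for further cases it may hold less often.

B3LYP-D3(BJ)/def2-SVP puts this step's electronic barrier too low: on the same geometries ωB97M-V/def2-TZVP gives 36.7 kcal/mol.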